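How high is the barrier of this step, and how much does the number depend on the level of theory?

Start with the ring in which the bonds change, the five reacting atoms at the saddle point of this step: `C1C[N+:8]([O-:4])=[CH:7]C1.C[C:5](C)=[CH:2]C(F)(F)F>>C[C:5]1(C)[C@H:7]2CCC[N:8]2[O:4][C@H:2]1C(F)(F)F`. Going round it, they are O4, N8, C7, C5 and C2. The transition state is endo, with the trifluoromethyl group as the reference group.

Now look at the two molecules on the left. In `[O-:4][N+:8]1=[CH:7]CCC1`, N8 carries a positive formal charge, O4 carries a negative one, and N8 is double-bonded to C7. In `C[C:5](C)=[CH:2]C(F)(F)F`, C5 bears two methyl groups, C2 bears the trifluoromethyl group and a hydrogen, and a double bond joins C5 and C2. Two bonds form: C7-C5 and O4-C2. C7-N8 drops to a single bond, and C5-C2 drops to a single bond. The product, `C[C:5]1(C)[C@H:7]2CCC[N:8]2[O:4][C@H:2]1C(F)(F)F`, has no formal charges, and C7 and N8 belong to both of its rings. The step drawn here, read from left to right, is a 1,3-dipolar cycloaddition of a nitrone to an alkene.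

The saddle point and the minima on both sides were optimised at B3LYP-D3(BJ)/def2-SVP. Every other level named here is a single point on those geometries. How high is the barrier at the level of the geometries? What does going to B3LYP-D3(BJ)/def2-TZVP do to it, and what does going to M06-2X/def2-TZVP do? And what becomes of the reaction energy?

Here the level is B3LYP-D3(BJ)/def2-SVP in the gas phase, energies are told in electronic energy and a barrier is measured from the separated molecules, save where something else is named. Take the shifts before the barriers. In electronic energy in the gas phase, the change from B3LYP-D3(BJ)/def2-SVP to B3LYP-D3(BJ)/def2-TZVP//B3LYP-D3(BJ)/def2-SVP raises the barrier, counted from the separated molecules, by 7.9 kcal/mol. Next comes the remaining level. In electronic energy in the gas phase, the change from B3LYP-D3(BJ)/def2-SVP to M06-2X/def2-TZVP//B3LYP-D3(BJ)/def2-SVP raises the barrier, counted from the separated molecules, by 8.1 kcal/mol. As for the barriers themselves, level after level on the same structures (the saddle point and the minima on both sides, from B3LYP-D3(BJ)/def2-SVP), the barrier in electronic energy above the separated molecules in the gas phase reads 8.8 kcal/mol at B3LYP-D3(BJ)/def2-SVP, 16.7 kcal/mol at B3LYP-D3(BJ)/def2-TZVP and 16.9 kcal/mol at M06-2X/def2-TZVP.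

Now turn to the product side of the step. The level of the geometries gives a -25.7 kcal/mol reaction energy at B3LYP-D3(BJ)/def2-SVP in the gas phase, in electronic energy, between the separate, relaxed molecules of the two sides. The first single point carries a -16.3 kcal/mol reaction energy at B3LYP-D3(BJ)/def2-TZVP//B3LYP-D3(BJ)/def2-SVP in the gas phase, in electronic energy, between the separate, relaxed molecules of the two sides. The second single point carries a -27.7 kcal/mol reaction energy at M06-2X/def2-TZVP//B3LYP-D3(BJ)/def2-SVP in the gas phase, in electronic energy, between the separate, relaxed molecules of the two sides.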